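`CO[C:2](C)=[C:9]=O.COC(OC)[CH:4]=[O:8]>>COC(OC)[C@@H:4]1[C@@:2](C)(OC)[C:9](=O)[O:8]1`

`CO[C:2](C)=[C:9]=O.Fc1cc(F)cc([CH:4]=[O:8])c1>>CO[C@:2]1(C)[C:9](=O)[O:8][C@H:4]1c1cc(F)cc(F)c1`

Read from left to right, both reactions drawn here are of one class: each is a [2+2] cycloaddition of a ketene with a carbonyl compound to a beta-lactone.

The single change between the two structures is the group on C4: a dimethoxymethyl group in the dimethoxymethyl member, a 3,5-difluorophenyl group in the 3,5-difluorophenyl member. Each member starts from the same ketene, whose cumulated chain runs from C2 through C9 to the ketene oxygen. C2 carries a methyl group and a methoxy group. The partner in each member is an aldehyde, with C4 as its carbonyl carbon and O8 as its carbonyl oxygen, and C4 also carries one hydrogen. In the dimethoxymethyl member, the group on C4 is a single carbon bearing two methoxy groups and one hydrogen. In the 3,5-difluorophenyl member, it is a benzene ring bound to C4, with a fluorine on each of the two ring positions meta to that bond. The changed group sits directly on an atom that gains a bond. In both members two bonds form: C2-C4 joins the two carbon partners, and C9-O8 joins the central ketene carbon to the aldehyde oxygen. C2-C9 drops to a single bond, and C4-O8 drops to a single bond. Each product holds a four-membered ring of three carbons and one oxygen. That ring runs through C2, C4, O8 and C9. The ketene oxygen remains on C9 as the lactone carbonyl oxygen, C2 keeps its methyl and methoxy groups, and C2 and C4 are both drawn as stereocentres.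

Each structure is the one optimised at B3LYP-D3(BJ)/def2-SVP, whatever the level of its energy; either member's barrier starts from the separated molecules; the barriers are told in electronic energy, in the gas phase; gaps of 1.0 kcal/mol or less are left uncalled.

The dimethoxymethyl member's barrier stands at 10.2 kcal/mol and the 3,5-difluorophenyl member's at 8.7 kcal/mol at B3LYP-D3(BJ)/def2-SVP: the 3,5-difluorophenyl member has the lower one, by 1.5 kcal/mol.

At ωB97M-V/def2-TZVP one finds a barrier of 14.6 kcal/mol for the dimethoxymethyl member and of 15.0 kcal/mol for the 3,5-difluorophenyl member: the two lie 0.4 kcal/mol apart, too close to call.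

With the change of level the dimethoxymethyl member's barrier moves by +4.4 kcal/mol and the 3,5-difluorophenyl member's by +6.3 kcal/mol: the gap (the 3,5-difluorophenyl member's barrier less the dimethoxymethyl member's) goes from -1.5 kcal/mol to +0.4 kcal/mol and so moves by 1.9 kcal/mol.

Among 461 counted pairs that 357 reactions of the class form, a barrier's move has a median size of 4.7 kcal/mol, a gap's move one of 0.7 kcal/mol, and eight of ten gaps move by no more than 1.5 kcal/mol; of the 338 pairs whose gap is called at B3LYP-D3(BJ)/def2-SVP, the order is kept at ωB97M-V/def2-TZVP by 306, turned round by 4 and too close to call for 28; the count holds this pair too.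

With a further pair of the class in view, the gap at B3LYP-D3(BJ)/def2-SVP stands for the gap at ωB97M-V/def2-TZVP, give or take 1.5 kcal/mol in eight cases of ten; the barriers themselves move at least twice as far: 4.7 kcal/mol in the median against 0.7 kcal/mol; these numbers are on the change of level alone, not on how true either level is.

This pair's own move of the gap, 1.9 kcal/mol, lies beyond the 1.5 kcal/mol of eight in ten; the 3,5-difluorophenyl member has the lower barrier at B3LYP-D3(BJ)/def2-SVP; at ωB97M-V/def2-TZVP the two are too close to call.

How often such an estimate holds was counted on some computed cases of the class; for further cases it may hold less often.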